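Student: Which bonds change in this step, and what barrier does the calculation give for it?

Tutor: Take the groups around the reacting atoms in `COCc1cc[c:6]([O:3]/[C:8](C(F)(F)F)=[N:4]/C)cc1>>COCc1cc[c:6]([N:4](C)[C:8](C(F)(F)F)=[O:3])cc1`: a benzene ring on O3, a trifluoromethyl group on C8 and a methyl group on N4. The step drawn here, read from left to right, is a Chapman rearrangement.

Now go through the reactant slowly. C6 is the ring carbon that bears O3, and O3 has two single bonds, one to C6 and one to C8. C8 has three neighbours: O3, N4 and the carbon of the trifluoromethyl group. Its double bond goes to N4, and N4 has just two neighbours, C8 and the methyl carbon. So a chain runs from the ring through O3 and C8 to N4, and it ends at the methyl group. The benzene ring has six carbons. At the position para to C6 it carries a methoxymethyl group, a methylene joined through an oxygen to a methyl. None of those atoms is labelled, and that group is drawn unchanged on both sides. C6 carries no hydrogen on either side.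

Next take the changes, one bond at a time. C6-N4 forms. C6-O3 breaks. O3-C8 rises to a double bond. C8-N4 drops to a single bond.

The product `COCc1cc[c:6]([N:4](C)[C:8](=[O:3])C(F)(F)F)cc1` is a tertiary amide. Its new link joins the ring to nitrogen: N4 now bears C6, C8 and the methyl group. C8 now bears O3 as a carbonyl oxygen, with N4 and the trifluoromethyl group as its other neighbours.

Both barriers are electronic energies in the gas phase, counted from the reactant at its lowest located minimum, on geometries from B3LYP-D3(BJ)/def2-SVP. 47.8 kcal/mol at M06-2X/def2-TZVP, 43.8 kcal/mol at ωB97M-V/def2-TZVP: this step's barrier moves by -4.0 kcal/mol between the two. The class's own record, 102 steps computed alike: a median move of -3.0 kcal/mol, eight of ten from -3.7 kcal/mol to -2.7 kcal/mol: this step lies under the lower end of that span. What to allow for on a next step of this class computed alike: 0.7 kcal/mol around the barrier at M06-2X/def2-TZVP with the class's median added, as in eight of ten or more of these steps. For this step the sum did not come within the allowance: 44.8 kcal/mol, 1.0 kcal/mol from its barrier at ωB97M-V/def2-TZVP.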